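`Br[C:1]#[N+:7][O-:4].FC(F)[C:3](C(F)(F)F)=[O:2]`

Reading the drawing for the groups at the reacting atoms: C1 carries a bromine, and C3, the carbonyl carbon, carries a difluoromethyl group and a trifluoromethyl group. The step as drawn: `Br[C:1]#[N+:7][O-:4].FC(F)[C:3](C(F)(F)F)=[O:2]>>FC(F)[C@@:3]1(C(F)(F)F)[O:4][N:7]=[C:1](Br)[O:2]1`. As drawn, from left to right, this step is a 1,3-dipolar cycloaddition of a nitrile oxide to a carbonyl group. On the left, the nitrile oxide is an open chain of bromine, C1, N7 and O4, with a triple bond C1-N7, a formal positive charge on N7 and a formal negative charge on O4. Its partner is a ketone whose C3 is double-bonded to O2. On the right stands one molecule, a ring of five atoms that runs C3, O4, N7, C1, O2 and back to C3, with two oxygens and one nitrogen among them. Two bonds form: C1-O2 joins the carbon end of the nitrile oxide to the carbonyl oxygen, and O4-C3 joins its oxygen end to the carbonyl carbon. O2-C3 drops to a single bond, and C1-N7 drops to a double bond. The product carries no formal charges. C3 now bears two ring oxygens and the two fluorinated groups, four different substituents, and the product is drawn with one configuration at that centre. One set of geometries, optimised at B3LYP-D3(BJ)/def2-SVP, serves both levels; the comparison is of electronic energies in the gas phase; reaction energies are differences between the separate, relaxed molecules of the two sides. The reaction energy of this step is -47.0 kcal/mol at M06-2X/def2-TZVP, -49.5 kcal/mol at ωB97M-V/def2-TZVP, a shift of -2.5 kcal/mol. Among the 73 steps counted for this class, the shift has a median of -2.1 kcal/mol, eight of ten from -2.7 kcal/mol to -1.2 kcal/mol; this step is among those counted and lies inside that span. With a further step of this class in hand, the class's rule gives that step's reaction energy at ωB97M-V/def2-TZVP as the one at M06-2X/def2-TZVP less 2.1 kcal/mol, usually to within 0.9 kcal/mol, that span's farthest reach from its median; the margin is on the shift between the two levels alone, not on how accurate either level is. Worked on this step, -47.0 kcal/mol less 2.1 kcal/mol makes -49.1 kcal/mol; the value computed at ωB97M-V/def2-TZVP is -49.5 kcal/mol, 0.4 kcal/mol away, inside the margin.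

How often such an estimate holds was counted on some computed cases of the class; for further cases it may hold less often.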